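The forecaster could see the two drawn structures, the list of bonds that change, and the information that the reacting atoms close a ring of six atoms in a boat shape at the transition state. It could see no energy, no distance and no bond order from the calculation. The reactant `OC[C:3]([CH2:5][O:1][CH:4]=[CH2:2])=[CH2:6]` is an allyl vinyl ether. O1 links the vinyl carbon C4 to the methylene carbon C5. C5 is attached to C3, which bears a hydroxymethyl group and is doubly bonded to the methylene end C6. The other vinyl carbon, C2, is a methylene end as well. On the way to the product `OC[C:3](=[CH2:5])[CH2:6][CH2:2][CH:4]=[O:1]`, C2-C6 forms and O1-C5 breaks. In the drawn structures C4-O1 rises to a double bond, which gives the aldehyde, and C5-C3 rises to a double bond, while C2-C4 drops to a single bond and C3-C6 drops to a single bond.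

The forecaster reasoned that a boat path should lie above the chair path of the same rearrangement. It thought that eclipsing across the two changing bonds would make the boat costly. The forecaster started from its estimate for a chair barrier of the unsubstituted ether and expected the boat to come out above that. In the forecaster's view the hydroxymethyl group on C3 would neither donate strongly nor conjugate. It thought that the hydroxyl group might stabilise negative charge growing on O1, so it expected a barrier trimmed slightly from its first estimate. For the geometry, the forecaster expected a long distance for the forming bond and a breaking bond that would be stretched less. It reasoned that boat geometries should be more open than chairs, so it guessed the forming bond longer than it would for a chair. The forecaster judged that the bond orders at the saddle point should be roughly midway between the two ends, and it concluded that the position would be central.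

The geometry of the saddle point comes before the energy. The bond to be made ends as C2-C6 measuring 1.55 Å at the product end of the path. The optimised structure has C2-C6 measuring 2.45 Å at the transition state. On this distance, the forecast of 2.27 Å for C2-C6 came out 0.18 Å too short. The ether linkage of the reactant has O1-C5 measuring 1.43 Å at the reactant end of the path. The saddle point shows O1-C5 measuring 1.99 Å at the transition state. The forecast of 1.95 Å for O1-C5 came out 0.04 Å too short, which counts as a hit.

How far each bond has come is a question of bond order; here by bond order is meant the Wiberg bond order in the IAO basis, by charge the IAO charge, at B3LYP-D3(BJ)/def2-SVP. The two ends of the ring carry a bond order of 0.28 for C2-C6 at the transition state and a bond order of 0.38 for O1-C5. Expressed as progress, C2-C6 has made 28% of its change in bond order, and O1-C5 has made 59% of its change in bond order. The four bonds inside the two three-atom fragments stand between single and double: the calculation finds a bond order of 1.39 for C4-O1 and a bond order of 1.38 for C5-C3, and beside them a bond order of 1.54 for C2-C4 and a bond order of 1.52 for C3-C6. For the forming and breaking pair, the two forming and breaking bonds have made 44% of their change in bond order on average. As to where the saddle point lies on the path, the blind forecast that the transition state would be central holds: the transition state is central.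

The height of the saddle point remains. For the energies, the level is ωB97X-D/def2-TZVP//B3LYP-D3(BJ)/def2-SVP in the gas phase and the energies are given in free energy (low modes after Grimme, 1 atm), unless something else is named; a barrier is counted from the minimum at the reactant end of the path. The product side of the rearrangement is reached with a -16.1 kcal/mol reaction energy in free energy (low modes after Grimme, 1 atm) between the minima at the two ends of the path at ωB97X-D/def2-TZVP//B3LYP-D3(BJ)/def2-SVP in the gas phase. The boat path has a barrier in free energy (low modes after Grimme, 1 atm) above the minimum at the reactant end of the path at ωB97X-D/def2-TZVP//B3LYP-D3(BJ)/def2-SVP in the gas phase that comes to 36.1 kcal/mol. Against that value, the blind forecast of 34.5 kcal/mol for the barrier in free energy (low modes after Grimme, 1 atm) above the minimum at the reactant end of the path at ωB97X-D/def2-TZVP//B3LYP-D3(BJ)/def2-SVP in the gas phase came out 1.6 kcal/mol too low, which counts as a hit.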